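Let us begin with what stands on the board. Here is the three-atom partner, `COC(=O)C[N+:3](=[CH2:9])[O-:7]`. C9 is a bare methylene end, with two hydrogens and nothing else on it. Its neighbour N3 carries the formal positive charge and holds O7, which carries the formal negative charge. The third group on N3 is a methylene that leads on to the methyl ester, and the ester group hangs one carbon away from N3. Now the other partner, `Fc1ccc([C:4]#[CH:2])cc1`. C2 is the terminal alkyne carbon and carries one hydrogen. C4 is the internal alkyne carbon and carries the fluorophenyl ring, with the fluorine across the ring from C4.

C9 and O7 are the two ends that can take up new bonds, and C2 and C4 are the two carbons on offer. That gives us a fork with two ways of pairing them, and we name each path by where the substituted carbon C4 ends up. On the substituted carbon at carbon path, drawn as `COC(=O)C[N+:3](=[CH2:9])[O-:7].Fc1ccc([C:4]#[CH:2])cc1>>COC(=O)C[N:3]1[CH2:9][C:4](c2ccc(F)cc2)=[CH:2][O:7]1`, C9-C4 forms and O7-C2 forms. On the substituted carbon at oxygen path, drawn as `COC(=O)C[N+:3](=[CH2:9])[O-:7].Fc1ccc([C:4]#[CH:2])cc1>>COC(=O)C[N:3]1[CH2:9][CH:2]=[C:4](c2ccc(F)cc2)[O:7]1`, C9-C2 forms and O7-C4 forms. Each way closes a five-membered ring holding N3, C9, O7, C2 and C4.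

What would one expect from the structures alone? The forecaster reasoned that the filled orbital of the nitrone would meet the empty orbital of the alkyne. It mistakenly reasoned that C9 would carry the larger coefficient on the nitrone, whose filled orbital is in fact larger on O7, and it reasoned that C2 would carry the larger one on the alkyne. It thought that C9 would pair with C2 and that O7 would go to C4. It argued that the aryl ring would stabilize positive charge developing at C4. The forecaster expected that the substituted carbon at oxygen path would have the lower barrier. The forecaster judged that a bare C9 would keep the preference real but moderate.

Unless something else is named, barriers are counted from the separated molecules and given in electronic energy, in the gas phase, at ωB97M-V/def2-TZVP//B3LYP-D3(BJ)/def2-SVP. On the order of the two paths, the blind forecast that the substituted carbon at oxygen path would have the lower barrier holds: the barrier in electronic energy above the separated molecules at ωB97M-V/def2-TZVP//B3LYP-D3(BJ)/def2-SVP in the gas phase on the substituted carbon at carbon path, 11.9 kcal/mol, is higher than that on the substituted carbon at oxygen path, 9.4 kcal/mol. The blind forecast of 2.5 kcal/mol for the gap by which the substituted carbon at oxygen path would lie below the other, both barriers taken in electronic energy above the separated molecules at ωB97M-V/def2-TZVP//B3LYP-D3(BJ)/def2-SVP in the gas phase, came out exactly right, which counts as a hit. In the calculation, the barrier in electronic energy above the separated molecules at ωB97M-V/def2-TZVP//B3LYP-D3(BJ)/def2-SVP in the gas phase of the substituted carbon at oxygen path lies 2.5 kcal/mol below that of the substituted carbon at carbon path, and the substituted carbon at oxygen path is favoured over the substituted carbon at carbon path, of the paths computed.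

Now the saddle points themselves, where the reacting atoms form a ring of five atoms on each path. Bond orders are Wiberg bond orders in the IAO basis and charges are IAO charges, at B3LYP-D3(BJ)/def2-SVP. The optimised structure on the path with C4 bonding to C9 shows C9-C4 at 2.26 Å and O7-C2 at 2.07 Å at the transition state of the substituted carbon at carbon path. At the transition state of the substituted carbon at carbon path, C9-C4 and O7-C2 are about equally far along. On the path with C4 bonding to O7, the optimised structure has C9-C2 at 2.16 Å and O7-C4 at 2.28 Å at the transition state of the substituted carbon at oxygen path. And where do these structures sit along their paths? The transition state is early in both paths.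

Next come the computed charges on the two ends of the three-atom unit. At the carbon end, the charge on C9 at the transition state of the substituted carbon at carbon path, -0.19 e, and that at the transition state of the substituted carbon at oxygen path, -0.19 e, are about the same. At the oxygen end, the charge on O7 at the transition state of the substituted carbon at carbon path, -0.41 e, is more positive than that at the transition state of the substituted carbon at oxygen path, -0.45 e.

We can now draw the two products, `COC(=O)CN1CC(c2ccc(F)cc2)=CO1` and `COC(=O)CN1CC=C(c2ccc(F)cc2)O1`. For this pair the calculation has the reaction energy in electronic energy between the separate, relaxed molecules of the two sides at ωB97M-V/def2-TZVP//B3LYP-D3(BJ)/def2-SVP in the gas phase on the substituted carbon at oxygen path, -55.8 kcal/mol, is lower than that on the substituted carbon at carbon path, -53.1 kcal/mol. Another pair of barriers goes on the board beside the ones we started with: in the calculation, the barrier in electronic energy above the separated molecules at B3LYP-D3(BJ)/def2-SVP in the gas phase on the substituted carbon at carbon path, 6.1 kcal/mol, is higher than that on the substituted carbon at oxygen path, 3.1 kcal/mol.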